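`Br[c:7]1o[cH:3][cH:2][cH:1]1.COC(=O)OC[CH:5]=[O:6]`

The bonds to be made are C7-C5 and C3-O6, in the step `Br[c:7]1o[cH:3][cH:2][cH:1]1.COC(=O)OC[CH:5]=[O:6]>>COC(=O)OC[C@@H:5]1[C@:7]2(Br)O[C@@H:3]([CH:2]=[CH:1]2)[O:6]1`. As drawn, from left to right, this step is a hetero-Diels-Alder reaction of a diene with a heterodienophile.

What does each partner bring to those two bonds? In `Br[c:7]1[cH:1][cH:2][cH:3]o1` the ring has five atoms, one of them oxygen. C7 carries the bromine and stands on one side of that oxygen, and C3, which carries a hydrogen, stands on the other. In `COC(=O)OC[CH:5]=[O:6]`, C5 is the carbonyl carbon at the aldehyde end of the chain and O6 is its oxygen, while the rest of the chain on C5 holds a carbonate group.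

What becomes of the remaining bonds as drawn? C5-O6 drops to a single bond. C7-C1 and C2-C3 drop to single bonds as well, and C1-C2 rises to a double bond. The ring oxygen stays between C7 and C3, C5 and O6 now link those two ring carbons, and the bromine stays on C7.

Where do the structures come from? The saddle point and the minima on both sides were optimised at B3LYP-D3(BJ)/def2-SVP in the gas phase, and every other level here is a single point on those geometries. At the saddle point the reacting atoms form a ring of six atoms, and the shape is exo.

How high is the barrier of this step, and how far does that number differ from one level to another? Unless something else is named, barriers are counted from the separated molecules and given in electronic energy, in the gas phase, at B3LYP-D3(BJ)/def2-SVP.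

What does a change of basis set do to this barrier? Going from B3LYP-D3(BJ)/def2-SVP to B3LYP-D3(BJ)/6-31G(d)//B3LYP-D3(BJ)/def2-SVP, in electronic energy in the gas phase, lowers the barrier, counted from the separated molecules, by 1.7 kcal/mol.

And a change of functional, on the same basis set? Going from B3LYP-D3(BJ)/def2-SVP to ωB97X-D/def2-SVP//B3LYP-D3(BJ)/def2-SVP, in electronic energy in the gas phase, raises the barrier, counted from the separated molecules, by 2.2 kcal/mol.

What, then, are the barriers themselves? Keeping the structures of the saddle point and of the minima on both sides as B3LYP-D3(BJ)/def2-SVP gave them, the barrier in electronic energy above the separated molecules in the gas phase is 22.7 kcal/mol at B3LYP-D3(BJ)/def2-SVP, 21.0 kcal/mol at B3LYP-D3(BJ)/6-31G(d) and 24.9 kcal/mol at ωB97X-D/def2-SVP.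

How do the two sides of the reaction stand against each other at these three levels? The calculation arrives at a reaction energy that comes to 2.5 kcal/mol between the separate, relaxed molecules of the two sides, in electronic energy at B3LYP-D3(BJ)/def2-SVP in the gas phase. Next comes a reaction energy that comes to -0.2 kcal/mol between the separate, relaxed molecules of the two sides, in electronic energy at B3LYP-D3(BJ)/6-31G(d)//B3LYP-D3(BJ)/def2-SVP in the gas phase. The third entry is a reaction energy that comes to -0.7 kcal/mol between the separate, relaxed molecules of the two sides, in electronic energy at ωB97X-D/def2-SVP//B3LYP-D3(BJ)/def2-SVP in the gas phase.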